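A: Start with the neighbours of the moving bond in compound P, `CC(=O)N1[C@H](C)CN(c2nc3[c:5]([c:4](-[c:3]4[cH:1]ccc[c:2]4C)[n:6]2)[C:7](=O)N(Cc2cc(C(F)(F)F)cc(C(F)(F)F)c2)C[C@@H](C)CO3)C[C@@H]1C`.

B: C4-C3 joins a pyrimidine ring to a benzene ring. Around C4-C3 of compound P, N6 is bare, C5 belongs to a fused ring, C1 bears a hydrogen and C2 bears a methyl group.

A: What else hangs on that skeleton?

B: In each the step is a biaryl-type turn through the plane.

A: Let me finish the drawing first. The fused ring holds an amide, and C7, its carbonyl carbon, is bonded to C5. The amide nitrogen carries a benzyl group with a pair of trifluoromethyl groups, and the far end of the pyrimidine carries a piperazine with an acetyl group and methyl groups.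

B: Now compound Q, `Cc1ccc(C(=O)NC2CC2)cc1-c1cc2c[n:9][n:12](-[c:11]3[cH:13]ccc[c:14]3C)[c:10]2n([CH3:15])c1=O`. Here N12-C11 ties a pyrazole ring, fused to a pyridone, to a benzene ring. Next to the axis of compound Q, N9 is bare, C10 belongs to a fused ring, C13 bears a hydrogen and C14 bears a methyl group.

A: The ring nitrogen bonded to C10 carries a methyl group, and H15 belongs to it. At the far end of the pyridone sits a methylated benzene ring with a cyclopropyl amide.

B: Last comes compound R, `Cn1c2nc(OCc3ccccn3)cn[c:20]2[c:22](-[c:19]2[c:18]([O:17]C(F)F)ccc[n:23]2)[n:21]1`. C19-C22 links a pyridine ring to a pyrazole ring fused to a pyrazine. Next to the axis of compound R, N23 is bare, C18 bears an ether oxygen, N21 is bare and C20 belongs to a fused ring.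

A: That ether oxygen, O17, carries a difluoromethyl group. The group joined through C18-O17 of compound R turns along with it. The pyrazine also holds a pyridylmethoxy group, and the pyrazole holds a methyl group on its other nitrogen.

B: Which atoms pass each other as the rings go through the plane?

A: In the flat form of compound P C5 lines up with C1, and N6 with C2. In the flat form of compound Q C10 lines up with C13, and N9 with C14. In the flat form of compound R C18 lines up with N21, and N23 with C20.

B: And the ring planes along the way?

A: The angle between the two ring planes of compound P moves from about 85° through 1° at the top to about 75°. The angle between the two ring planes of compound Q goes from about 85° at the outset to 24° at the top and to about 70° at the finish. At the top the angle between the two ring planes of compound R comes to 1°; it is about 45° at the outset and about 50° at the finish.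

B: Which contacts come nearest at the top?

A: At the top C7···H1 of compound P is down to 2.08 Å. The nearest approach on that side of compound Q is H15···H13 at 1.95 Å. O17···N21 of compound R at 2.69 Å is the closest contact on its side at the top.

B: How do the barriers rank?

A: Gas phase and electronic energy hold throughout, and the start of the turn is the zero. Structures and energies are those of the neural network potential OrbMol v2, which imitates ωB97M-V/def2-TZVPD; each barrier comes from one starting conformer only. One saddle point was located for each; other ways were not computed.

B: Then read them out.

A: The calculation located a saddle point 14.2 kcal/mol above the start for compound P. The next path needs a climb of 19.4 kcal/mol to the saddle point for compound Q. The last entry reads a barrier of 4.1 kcal/mol for compound R.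

B: Where do the final forms land?

A: Counted from the start, the final form of compound P is 1.2 kcal/mol higher. The two minima of compound Q lie 0.0 kcal/mol apart, too little to call one the lower. The second minimum of compound R sits 2.8 kcal/mol above the first.

B: Give me the order, then.

A: Ranked by rising barrier: compound R, compound P, compound Q.

B: These are different molecules, so a gap between them need not come from the axis or ring alone.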